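What exactly changes in this step, atom by atom, and what do its numbers say?

Take it slowly, and look in the drawing at the groups around the atoms that react: `COC(=O)[C@:2]12C[C@](C)(C(F)(F)F)[C@H:3]([CH:1]=[CH:9]1)[O:7][C:8]2=O>>COC(=O)[C:2]1=[CH:9][CH:1]=[CH:3][C@@](C)(C(F)(F)F)C1.O=[C:8]=[O:7]`.

As drawn, from left to right, this step is a retro-Diels-Alder loss of carbon dioxide from the bicyclic adduct of a 2-pyrone and an alkene.

On the left stands one molecule, a bicyclic lactone. C2 carries the ester group and is joined to three other carbons: the lactone carbonyl carbon C8, the alkene carbon C9 and a methylene carbon. That methylene carbon is bonded to a ring carbon bearing a methyl group and a trifluoromethyl group, and this ring carbon is the neighbour of C3. C3 carries one hydrogen and is joined to the alkene carbon C1 and to the ring oxygen O7. C8 bears a carbonyl oxygen as well as O7, and this completes the lactone bridge between C2 and C3. C1 and C9 each carry one hydrogen and share a double bond.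

On the right stand two molecules. One is carbon dioxide, made up of C8, O7 and the carbonyl oxygen of C8. The other is a six-membered carbocycle with two carbon-carbon double bonds.

Two bonds break, C2-C8 and C3-O7. O7-C8 rises to a double bond. In the ring, C2-C9 rises to a double bond, C1-C3 rises to a double bond, and C9-C1 drops to a single bond. The ester group now stands on a doubly bonded carbon, C2.

Electronic energies in the gas phase are used throughout; reaction energies are differences between the separate, relaxed molecules of the two sides; both levels are run on one set of geometries, from B3LYP-D3(BJ)/def2-SVP.

This step's reaction energy reads -18.0 kcal/mol at B3LYP/def2-SVP and -10.8 kcal/mol at B3LYP-D3(BJ)/def2-SVP: the reaction energy shifts by +7.2 kcal/mol.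

For this class (384 counted steps), shifts run from +5.5 kcal/mol to +7.2 kcal/mol in eight cases of ten, with a median of +6.2 kcal/mol; this step is among those counted and lies at the upper end of that span.

For a further step of this class, its reaction energy at B3LYP/def2-SVP plus 6.2 kcal/mol stands for the one at B3LYP-D3(BJ)/def2-SVP; 1.0 kcal/mol is the margin, as far as that span reaches from the median; it is the shift's spread that the margin measures: how near either level comes to the true value is another matter.

Worked on this step, -18.0 kcal/mol plus 6.2 kcal/mol makes -11.8 kcal/mol, against -10.8 kcal/mol at B3LYP-D3(BJ)/def2-SVP, 1.0 kcal/mol away, inside the margin.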